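Two bonds have to be made in `C[N-:3][N+:2]#[C:7]c1ccc(F)cc1.C[C:5]#[C:1]C=O>>C[n:3]1[n:2][c:7](-c2ccc(F)cc2)[c:5](C)[c:1]1C=O`: C7-C5 and N3-C1. None has to be broken outright. C7-N2 and C5-C1 are drawn triple on the left, and on the right each stands in the new ring. N3 carries a methyl group, C1 the aldehyde group, C7 the fluorophenyl ring and C5 a second methyl group. The product is a five-membered ring with two adjacent nitrogens.

As drawn, from left to right, this step is a 1,3-dipolar cycloaddition of a nitrile imine to an alkyne.

How high is the saddle point of this step, and is that one number or several? Unless something else is named, an energy here is an electronic energy at ωB97M-V/def2-TZVP on geometries from B3LYP-D3(BJ)/def2-SVP in the gas phase and a barrier is counted from the separated molecules. The calculation places a 3.2 kcal/mol barrier at ωB97M-V/def2-TZVP//B3LYP-D3(BJ)/def2-SVP in the gas phase, in electronic energy, above the separated molecules on the step.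

What happens to that number when the bare electronic energy is replaced? The first correction brings a 4.6 kcal/mol barrier at ωB97M-V/def2-TZVP//B3LYP-D3(BJ)/def2-SVP in the gas phase, in electronic energy with zero-point energy, above the separated molecules. The next kind of energy brings a 3.8 kcal/mol barrier at ωB97M-V/def2-TZVP//B3LYP-D3(BJ)/def2-SVP in the gas phase, in enthalpy, above the separated molecules.

What, then, of the free energy? The free energy of activation is the difference in free energy between the saddle point and the starting state, the quantity that enters the rate of a step at a given temperature and standard state. Here the step stands at a 19.3 kcal/mol barrier at ωB97M-V/def2-TZVP//B3LYP-D3(BJ)/def2-SVP in the gas phase, in free energy (harmonic, 1 atm), above the separated molecules.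

Does the handling of the low modes matter, and the choice of standard state? The low-mode treatment brings a 19.0 kcal/mol barrier at ωB97M-V/def2-TZVP//B3LYP-D3(BJ)/def2-SVP in the gas phase, in free energy (low modes after Grimme, 1 atm), above the separated molecules. Passing to the other standard state gives a 17.4 kcal/mol barrier at ωB97M-V/def2-TZVP//B3LYP-D3(BJ)/def2-SVP in the gas phase, in free energy (harmonic, 1 M), above the separated molecules, and with both choices made the step shows a 17.1 kcal/mol barrier at ωB97M-V/def2-TZVP//B3LYP-D3(BJ)/def2-SVP in the gas phase, in free energy (low modes after Grimme, 1 M), above the separated molecules.

From where is the climb counted? Up to now the zero has been the two molecules apart. The two partners also form a complex, and that is a starting point of its own. Counted from there, the step has an 8.5 kcal/mol barrier at ωB97M-V/def2-TZVP//B3LYP-D3(BJ)/def2-SVP in the gas phase, in electronic energy, above the complex of the two partners. The same zero gives a 10.7 kcal/mol barrier at ωB97M-V/def2-TZVP//B3LYP-D3(BJ)/def2-SVP in the gas phase, in free energy (low modes after Grimme, 1 M), above the complex of the two partners.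

How far apart do the two zeros lie? Counted from the complex of the two partners the barrier in electronic energy at B3LYP-D3(BJ)/def2-SVP in the gas phase is 8.0 kcal/mol higher than counted from the separated molecules. The depth of the complex is no sharp number here: in a double-zeta basis close partners borrow each other's basis functions, and that lowers both the complex and the transition state by a few kcal/mol against the separated molecules.

Where does the step lead? The step has a reaction energy of -106.6 kcal/mol at B3LYP-D3(BJ)/def2-SVP in the gas phase, in electronic energy, between the minima at the two ends of the path. It also has a reaction energy of -110.1 kcal/mol at ωB97M-V/def2-TZVP//B3LYP-D3(BJ)/def2-SVP in the gas phase, in electronic energy, between the minima at the two ends of the path.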